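Looking at `Fc1[c:2]([O-:5])c(CN2CCN(CC2)c2ccc(Cl)cc2)c(F)c(c1)CN1CCN(c2ccc(cc2)Cl)CC1.C(=C)[CH2:3][Br:1]>>c1(ccc(cc1)Cl)N1CCN(Cc2cc([c:2](c(c2F)CN2CCN(c3ccc(Cl)cc3)CC2)[O:5][CH2:3]C=C)F)CC1.[Br-:1]`, the forecaster thought of a single backside substitution at C3, with O5 attacking while bromide leaves. In kind, the step is a displacement of halide from an alkyl halide by an aryloxide.

Note to self, what the drawing gives: O5 carries the negative charge and sits on ring carbon C2. One ring neighbour of C2 bears a fluorine, and the other bears a methylene arm to a piperazine ring. C3 is the methylene carbon of the allyl bromide, bonded to Br1 and to the vinyl group. As drawn, O5-C3 forms and C3-Br1 breaks.

Now the forecaster's reasoning on the height of the barrier. The forecaster expected the vinyl group to help, its pi system overlapping the p-like orbital at C3 in the transition state. Against that, the forecaster judged the delocalised phenoxide a fairly weak nucleophile. It reasoned that the two ring fluorines would pull charge from O5 and weaken it further. The forecaster also thought that the ortho arm could offer stabilising contacts between the bound partners and lose part of them at the saddle point. The forecaster reasoned that the large, polarisable substrate could still stabilise the charge. The forecaster weighed these effects to reach its figure for the barrier.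

Then the lengths. The forecaster reasoned that the step should release energy because bromide is the better-stabilised anion and a carbon-oxygen bond is gained. It expected a transition state slightly early to roughly central. From that picture the forecaster inferred lengths for the forming O5-C3 and the stretched C3-Br1.

Now the computed side. The origin of the geometries and energies is a neural network potential, OrbMol v2. For the energies in these notes: numbers mean gas-phase free energy (low modes treated after Grimme, at 298 K and 1 atm), counted from the complex of both partners, unless said otherwise.

For this step the computation gives a barrier of 16.7 kcal/mol. The blind guess of 13.0 kcal/mol for the barrier turned out 3.7 kcal/mol too low. The barrier rests on a single starting conformer.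

Next, how far the bonds have changed, with the definitions noted down for later: bond orders (Wiberg) and charges come from GFN2-xTB. The saddle point shows O5-C3 with a bond order of 0.27 at the transition state and C3-Br1 with a bond order of 0.50. The aryl side of the oxygen comes in as well, with O5-C2 with a bond order of 1.34.

On to the distances, taking the new bond to oxygen on its own. The product has O5-C3 measuring 1.45 Å at the product end of the path, and the saddle point has O5-C3 at 2.10 Å at the saddle. The guess of 2.00 Å for O5-C3 turned out 0.10 Å too short.

Last, the bond to bromine. The reactant side has C3-Br1 of length 1.97 Å in the path's first minimum, and the computed saddle point shows C3-Br1 measuring 2.47 Å in the transition structure. The forecast of 2.36 Å for C3-Br1 turned out 0.11 Å too short. The potential approximates ωB97M-V/def2-TZVPD.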